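`C[c:8]1[c:6](O)[n:4][nH][c:2]1O`

Hydroxy groups sit on C2 and C6, a methyl group sits on C8 between them, and N4 carries no substituent, with the hydrogen-bearing ring nitrogen beside it: `C[c:8]1[c:6](O)[n:4][nH][c:2]1O>>C[C:8]1=[C:6](O)[N:4]2N[C@:2]21O`. The steps of one class all share one pattern of changing bonds between the same elements; in this step a carbon-nitrogen bond forms, an aromatic carbon-carbon bond becomes a double bond, an aromatic carbon-carbon bond becomes a single bond, two aromatic carbon-nitrogen bonds become single bonds and an aromatic nitrogen-nitrogen bond becomes a single bond; the members are steps that start from one molecule, taken from two public data sets and computed anew. The sorting looks at the changing bonds and at which of them share an atom, at nothing beyond in the molecule; the members hold up to 10 non-hydrogen atoms.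

The reactant is a pyrazole, a five-membered ring of three carbons and two adjacent nitrogens. C2 and N4 are not bonded in it: the hydrogen-bearing nitrogen stands between them. Written with localised double bonds, the ring has them at C2-C8 and C6-N4. C2-N4 forms across the ring. C2-C8 drops to a single bond, C6-N4 drops to a single bond, and C6-C8 rises to a double bond. The product has a three-membered ring of two nitrogens and one carbon and a four-membered ring of three carbons and one nitrogen, and the two rings share the new bond. C2 is now a saturated stereocentre bearing its hydroxy group, C8 and both nitrogens, and N4 now bears three ring bonds, to C2, C6 and the other nitrogen.

The geometries come from B3LYP-D3(BJ)/def2-SVP; the barriers, electronic energies in the gas phase, count from the minimum at the reactant end of the path. -2.0 kcal/mol: by so much this step's barrier moves from M06-2X/def2-TZVP, 89.0 kcal/mol, to ωB97M-V/def2-TZVP, 87.0 kcal/mol. Over 55 steps of the class, computed alike, that change has a median of -2.1 kcal/mol; its middle eight tenths run from -2.4 kcal/mol to -1.7 kcal/mol: this step lies inside that span. The barrier at ωB97M-V/def2-TZVP of a next step computed alike is estimated by its barrier at M06-2X/def2-TZVP with the class's median added, give or take 0.4 kcal/mol: it held in eight of ten or more of these steps. If nothing is added, this step's barrier at M06-2X/def2-TZVP is 2.0 kcal/mol off the one at ωB97M-V/def2-TZVP; with the median added the sum reads 86.9 kcal/mol and misses by 0.1 kcal/mol: within the allowance. This step belongs to the 55 steps counted.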